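`C[Si](C)(C)C[C@H:7](C)[C:2](=O)[N:4]=[N+:3]=[N-:6]>>C[Si](C)(C)C[C@H:7](C)[N:4]=[C:2]=O.[N:3]#[N:6]`

`COC(=O)[C@H:7](C)[C:2](=O)[N:4]=[N+:3]=[N-:6]>>COC(=O)[C@H:7](C)[N:4]=[C:2]=O.[N:3]#[N:6]`

One class holds both reactions shown: taken from left to right as drawn, either one is a Curtius rearrangement.

One change separates the two drawings: the (trimethylsilyl)methyl member carries a (trimethylsilyl)methyl group on C7, and the methoxycarbonyl member carries a methoxycarbonyl group on C7. Now the two ends, which read alike for both members. The left-hand side is a single molecule, an acyl azide: C7 is bonded to the carbonyl carbon C2, C2 is bonded to N4, and N4, N3 and N6 form the azide chain. The right-hand side is two separate molecules: an isocyanate, with N4 on C7 and C2 bearing N4 and the oxygen, and dinitrogen, made of N3 and N6.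

The right-hand side has one new bond, C7-N4. Two bonds are gone: C7-C2 breaks and N4-N3 breaks. C2-N4 rises to a double bond, and N3-N6 rises to a triple bond.

The changed group sits directly on C7, an atom whose bonds change. On the left it is next to C2 across C7, and on the right it is next to N4 across C7. In the (trimethylsilyl)methyl member its attachment point is a methylene carbon bearing the silicon. In the methoxycarbonyl member its attachment point is the ester carbonyl carbon.

Structures are not part of the comparison: reactants and products are those optimised at B3LYP-D3(BJ)/def2-SVP for both levels; gas phase and electronic energy are common to the four reaction energies; which member has the lower, that is the more negative, reaction energy is said only for differences above 1.0 kcal/mol; one definition serves both members: right-hand side less left-hand side, taken between the separate, relaxed molecules of the two sides.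

At M06-2X/def2-TZVP the (trimethylsilyl)methyl member shows a reaction energy of -53.4 kcal/mol, the methoxycarbonyl member one of -54.5 kcal/mol: the methoxycarbonyl member is lower in reaction energy by 1.1 kcal/mol.

The (trimethylsilyl)methyl member's reaction energy at ωB97M-V/def2-TZVP amounts to -53.7 kcal/mol, the methoxycarbonyl member's to -54.7 kcal/mol; with a difference of 1.0 kcal/mol no lower member is named.

Subtracting the (trimethylsilyl)methyl member's reaction energy from the methoxycarbonyl member's gives the energy of a formal exchange: the methoxycarbonyl member's reaction forwards, the (trimethylsilyl)methyl member's backwards.

On going from M06-2X/def2-TZVP to ωB97M-V/def2-TZVP the reaction energy of the (trimethylsilyl)methyl member shifts by -0.3 kcal/mol, the one of the methoxycarbonyl member by -0.2 kcal/mol; the difference was -1.1 kcal/mol and becomes -1.0 kcal/mol: a change of 0.1 kcal/mol.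

In this class, where 297 pairs of 203 reactions are counted, one reaction energy shifts by 0.2 kcal/mol and a pair's difference by 0.1 kcal/mol (median sizes); in eight pairs out of ten the difference changes by 0.3 kcal/mol at most; a lower member can be named at M06-2X/def2-TZVP in 143 pairs: at ωB97M-V/def2-TZVP the same member is lower in 138, the other in none, and the call is too close in 5; that count includes this pair.

If the pair is a new one of this class, the difference at ωB97M-V/def2-TZVP can be put equal to the one at M06-2X/def2-TZVP, a rule that is off by 0.3 kcal/mol or less eight times out of ten; the ranking is kept in 138 of 143 ranked pairs; one reaction energy alone shifts by 0.2 kcal/mol in the median, at least double the 0.1 kcal/mol of a difference; the 0.3 kcal/mol reflects how the differences scatter, not how accurate either level is.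

Carried over unchanged, this pair's difference would be off by 0.1 kcal/mol, within the 0.3 kcal/mol allowed; at M06-2X/def2-TZVP the lower reaction energy belongs to the methoxycarbonyl member; at ωB97M-V/def2-TZVP the call is too close.

How often such an estimate holds was counted on some computed cases of the class; for further cases it may hold less often.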